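`C/[N+:3]([CH2-:2])=[CH:9]/C#N.C/[CH:4]=[CH:1]/[N+](=O)[O-]>>C[N:3]1[CH2:2][C@H:1]([N+](=O)[O-])[C@@H:4](C)[C@H:9]1C#N`

`C/[N+:3]([CH2-:2])=[CH:9]/C#N.C/[CH:4]=[CH:1]/C#N>>C[N:3]1[CH2:2][C@H:1](C#N)[C@@H:4](C)[C@H:9]1C#N`

The two reactions shown share their class: either one, taken from left to right as drawn, is a 1,3-dipolar cycloaddition of an azomethine ylide to an alkene.

One group is swapped between these two drawings: the nitro group on C1 of the nitro member is a cyano group on C1 of the cyano member. The left-hand side of either reaction holds two molecules. One, in both members, is the azomethine ylide, with N3 carrying a methyl group and joined to the methylene end C2 and to C9, which bears its own cyano group. The other is an alkene, C4 double-bonded to C1, with a methyl group on C4 and the swapped group on C1. The right-hand side holds one molecule, a five-membered ring of one nitrogen and four carbons. Two bonds are new there in both members: C9-C4 and C2-C1 close the ring. C4-C1 drops to a single bond, and the double bond between the ylide's nitrogen and its cyano-bearing carbon is a single bond on the right, with the formal charges gone. The swapped group sits on an atom whose bonds change, on both sides: on the alkene carbon C1 at the left, and on the ring carbon C1 at the right, where C1 is bonded to C2 and C4.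

What is compared throughout is the electronic reaction energy in the gas phase; right-hand side less left-hand side, taken between the separate, relaxed molecules of the two sides: that is either member's reaction energy; the structures of reactants and products were optimised once, at B3LYP-D3(BJ)/def2-SVP, and both levels use them; lower means further towards the negative; at 1.0 kcal/mol or less apart, two reaction energies are too close to call.

Taken at B3LYP/def2-SVP, the reaction energy is -48.6 kcal/mol in the nitro member's case and -45.3 kcal/mol in the cyano member's; the two differ by 3.3 kcal/mol, with the nitro member the lower.

At B3LYP-D3(BJ)/def2-SVP the reaction energy of the nitro member is -57.3 kcal/mol and that of the cyano member -53.7 kcal/mol: the nitro member is lower in reaction energy by 3.6 kcal/mol.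

The difference, the cyano member's reaction energy less the nitro member's, is itself a reaction energy: that of a formal exchange, the cyano member's reaction run forwards and the nitro member's run backwards.

As the level changes, the nitro member's reaction energy shifts by -8.7 kcal/mol, the cyano member's by -8.4 kcal/mol; the difference between the two changes by 0.3 kcal/mol, from +3.3 kcal/mol to +3.6 kcal/mol.

From 354 reactions of this class 381 pairs were formed and counted: 0.7 kcal/mol is the median size of a difference's change, 7.8 kcal/mol that of a reaction energy's shift; in eight pairs out of ten the change is 1.3 kcal/mol or less; for the 302 pairs that can be ranked at B3LYP/def2-SVP, the ranking at B3LYP-D3(BJ)/def2-SVP is the same in 269, reversed in 2 and too close to call in 31; this pair was itself counted.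

For one more pair from the class, carry the difference at B3LYP/def2-SVP over unchanged; eight times out of ten the difference at B3LYP-D3(BJ)/def2-SVP lies within 1.3 kcal/mol of that; the ranking is kept in 269 of 302 ranked pairs; the 0.7 kcal/mol of a difference compares with 7.8 kcal/mol for a reaction energy on its own: at least double; the accuracy of either level is not what these counts test.

Carried over unchanged, this pair's difference would be off by 0.3 kcal/mol, within the 1.3 kcal/mol allowed; and the nitro member keeps the lower reaction energy from B3LYP/def2-SVP to B3LYP-D3(BJ)/def2-SVP.

How often such an estimate holds was counted on some computed cases of the class; for further cases it may hold less often.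

On the same geometries the more reliable ωB97M-V/def2-TZVP gives reaction energies of -64.2 kcal/mol for the nitro member and -61.6 kcal/mol for the cyano member.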